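A: The forecaster saw the structures, the bonds that change, the level and the medium. It saw no number of the calculation.

B: Put the structures down, then.

A: The step runs `C/[CH:1]=[CH:3]\[CH2:6][O:2]/[CH:9]=[CH:5]/c1ccccc1F>>C[C@H:1]([CH:3]=[CH2:6])[C@@H:5](c1ccccc1F)[CH:9]=[O:2]`.

B: What kind of step is it?

A: The step drawn here, read from left to right, is a Claisen-type [3,3]-sigmatropic rearrangement of an allyl vinyl or allyl aryl ether, sulfide or amine.

B: Read me the atoms.

A: O2 sits between C6 and C9. C1 carries the methyl group and C5 carries the fluorophenyl group. The reacting atoms form a ring of six: C1, C3, C6, O2, C9 and C5. C5-C1 forms and O2-C6 breaks. C9-O2 rises to a double bond, and so does C6-C3. C5-C9 drops to a single bond, and so does C3-C1.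

B: What did the forecaster make of the aryl group on C5?

A: The forecaster reasoned that the aryl group would lose some conjugation with the double bond as C5 changed its bonding, at a small cost. It also reasoned that the same group would stabilise the radical or cationic character developing in the bond-forming region.

B: And the methyl group on C1?

A: The forecaster expected the methyl group to raise the barrier modestly. The forecaster judged that the ortho fluorine would have little effect.

B: Where did that leave the barrier?

A: The forecaster concluded that the barrier would sit somewhat below that of the parent system because the aryl group would stabilise the transition state.

B: And the look of the transition state?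

A: The forecaster pictured a somewhat dissociative transition state. It expected the breaking carbon-oxygen bond to be stretched and the forming carbon-carbon bond to be long. It reasoned that both bonds would stand roughly midway. It concluded that the transition state would be central.

B: Now the calculation. How high is the climb?

A: Here the level is ωB97M-V/def2-TZVP//B3LYP-D3(BJ)/def2-SVP in the gas phase, energies are told in electronic energy and a barrier is measured from the minimum at the reactant end of the path, save where something else is named. On the geometries optimised at B3LYP-D3(BJ)/def2-SVP, the saddle point's and those of the minima on both sides, the barrier in electronic energy above the minimum at the reactant end of the path in the gas phase comes to 23.4 kcal/mol at B3LYP-D3(BJ)/def2-SVP, 30.4 kcal/mol at M06-2X/def2-TZVP, 28.0 kcal/mol at ωB97X-D/6-311+G(d,p), 30.6 kcal/mol at ωB97X-D/def2-SVP and 29.3 kcal/mol at ωB97M-V/def2-TZVP. The blind forecast of 27.0 kcal/mol for the barrier in electronic energy above the minimum at the reactant end of the path at ωB97M-V/def2-TZVP//B3LYP-D3(BJ)/def2-SVP in the gas phase proved 2.3 kcal/mol too low.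

B: Where does the path end?

A: The step has a reaction energy of -13.4 kcal/mol at ωB97M-V/def2-TZVP//B3LYP-D3(BJ)/def2-SVP in the gas phase, in electronic energy, between the minima at the two ends of the path.

B: Now the bond that forms.

A: The calculation has C5-C1 measuring 1.57 Å at the product end of the path and C5-C1 measuring 2.46 Å at the transition state. The forecast of 2.30 Å for C5-C1 proved 0.16 Å too short.

B: And the bond that breaks?

A: The optimised structures have O2-C6 measuring 1.43 Å at the reactant end of the path and O2-C6 measuring 2.02 Å at the transition state. The forecast of 1.90 Å for O2-C6 proved 0.12 Å too short, which counts as a hit.

B: What do the electrons say about those two bonds?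

A: The bond orders are of Wiberg's kind, in the IAO basis and the charges are IAO charges, at B3LYP-D3(BJ)/def2-SVP. The calculation assigns a bond order of 0.24 for C5-C1 at the transition state and a bond order of 0.36 for O2-C6.

B: And the other bonds of the ring?

A: On the way to the product's double bonds come a bond order of 1.45 for C9-O2 and a bond order of 1.43 for C6-C3. On the way to its single bonds come a bond order of 1.43 for C5-C9 and a bond order of 1.50 for C3-C1.

B: What of the charges on the two atoms of the breaking bond?

A: O2 goes from -0.32 e on O2 at the reactant end of the path to -0.42 e on O2 at the transition state. C6 goes from -0.04 e on C6 at the reactant end of the path to -0.14 e on C6 at the transition state.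

B: How far have the forming and the breaking bond come?

A: C5-C1 has covered 26% of the way to its product bond order, and O2-C6 has covered 62% of the way to its product bond order. The forecaster had put both bonds roughly midway, but C5-C1 is less far along than that. On average the two forming and breaking bonds stand at 44% of their change in bond order.

B: And along the path?

A: Along the path the bonds change in one stage, and along the path O2-C6 changes before C5-C1. At the transition state, O2-C6 is further along than C5-C1. In the calculation the step has a synchronicity of 0.59 at the transition state. The blind forecast that the transition state would be central holds: the transition state is central.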